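On seeing `C#CC(=O)OC=C` set beside `C=COc1cc1=O`, the forecaster thought of an oxygen walking along a carbon chain. The labelled equation is `C=C[O:4][C:6](=O)[C:3]#[CH:9]>>C=C[O:4][c:3]1[cH:9][c:6]1=O`. As drawn, C6-O4 breaks and O4-C3 forms. C6-C9 closes a three-membered carbon ring, whose members are C3, C9 and C6. The reacting atoms O4, C6, C3 and C9 form a ring of four atoms at the transition state.

The forecaster reasoned that the ester oxygen is stabilised by its conjugation with the carbonyl group and with the vinyl group, so that pulling it away from the carbonyl carbon should be costly. It reasoned further that the alkyne would have to bend severely toward the geometry of a small ring. The forecaster judged that the donor group on the product ring could not offset these costs. From bond cleavage, bending and ring closure combined, a very high barrier was expected. The forecaster concluded that the step would be strongly endothermic, and it inferred that the transition state should therefore be late and should look like the product. At such a saddle point the forming carbon-carbon bond was expected to be already fairly short. The breaking carbon-oxygen bond was expected to be stretched well beyond its normal value, with the oxygen pictured partway toward its new carbon.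

The geometry comes before the energy. In the optimised reactant the ester bond appears as C6-O4 at 1.36 Å at the reactant end of the path, and the located saddle point has C6-O4 at 1.97 Å at the transition state. On this length, the forecast of 1.95 Å for C6-O4 came out 0.02 Å too short, which counts as a hit. The ring-closing contact is the next distance to ask about. The same structure shows C6-C9 at 2.53 Å, whereas the finished ring has C6-C9 at 1.44 Å at the product end of the path. The blind forecast of 1.85 Å for C6-C9 at the transition state came out 0.68 Å too short. The migrating oxygen is found with O4-C3 at 1.78 Å, against O4-C3 at 1.32 Å at the product end of the path.

How far has each bond come at that point? A convention is needed for the answer: bond orders are Wiberg bond orders in the IAO basis and charges are IAO charges, at B3LYP-D3(BJ)/def2-SVP. By this count C6-O4 stands at 79% of its change in bond order at the transition state, and O4-C3 stands at 36% of its change in bond order. For the carbon-carbon closure, C6-C9 stands at 6% of its change in bond order. The calculation also finds that on average the three forming and breaking bonds stand at 40% of their change in bond order. As to the course of events, the path runs in two stages through a single transition state, with no minimum between them. Regarding the placement of the saddle point along the path, the blind forecast that the transition state would be late does not hold: the saddle point is central.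

The energies remain, and their convention is stated once: unless something else is named, an energy here is an electronic energy at ωB97M-V/def2-TZVP on geometries from B3LYP-D3(BJ)/def2-SVP in the gas phase, and a barrier is counted from the minimum at the reactant end of the path. The two minima are separated by a reaction energy of 10.2 kcal/mol in electronic energy between the minima at the two ends of the path at ωB97M-V/def2-TZVP//B3LYP-D3(BJ)/def2-SVP in the gas phase. For the climb to the saddle point the computation yields a barrier in electronic energy above the minimum at the reactant end of the path at ωB97M-V/def2-TZVP//B3LYP-D3(BJ)/def2-SVP in the gas phase that comes to 64.6 kcal/mol. The blind forecast of 62.0 kcal/mol for the barrier in electronic energy above the minimum at the reactant end of the path at ωB97M-V/def2-TZVP//B3LYP-D3(BJ)/def2-SVP in the gas phase came out 2.6 kcal/mol too low.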